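Two methyl groups stand on the imine carbon and a bromine-substituted benzene ring stands on the imine nitrogen in the reaction as drawn: `[CH3:3][OH:4].C[C:5](C)=[N:1]c1ccc(Br)cc1>>[CH2:3]=[O:4].C[CH:5](C)[NH:1]c1ccc(Br)cc1`. The step drawn here, read from left to right, is an uncatalysed transfer of two hydrogens from an alcohol to an imine.

The alcohol is methanol, `[CH3:3][OH:4]`. Its carbon, C3, bears three hydrogens, among them H3, and is bonded to the hydroxyl oxygen O4, which bears H4. Beyond these hydrogens and that oxygen, C3 carries no substituent. The partner is the imine `C[C:5](C)=[N:1]c1ccc(Br)cc1`, with a double bond between C5 and N1. C5 carries its two methyl groups and no hydrogen. N1 carries the benzene ring and no hydrogen. That ring has six carbons as drawn, and its bromine stands para to the ring carbon attached to nitrogen. Both molecules are neutral, and no atom in the drawing bears a formal charge.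

The two hydrogens that change partners sit on neighbouring atoms of methanol and end on neighbouring atoms of the imine. H3 passes from carbon to carbon: H3-C3 breaks and H3-C5 forms. H4 passes from oxygen to nitrogen: O4-H4 breaks and H4-N1 forms. Two bonds form and two break, all of them bonds to hydrogen, and no sigma bond between heavy atoms is made or lost. C3-O4 rises to a double bond, and C5-N1 drops to a single bond.

On the right stand formaldehyde, `[CH2:3]=[O:4]`, in which C3 keeps two hydrogens and O4 bears none, and the secondary amine `C[CH:5](C)[NH:1]c1ccc(Br)cc1`, in which C5 bears the former H3 beside its two methyl groups and N1 bears the former H4 beside the ring.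

On geometries from B3LYP-D3(BJ)/def2-SVP throughout: electronic energies in the gas phase, with barriers from the separated molecules. Between B3LYP/def2-SVP and B3LYP-D3(BJ)/def2-SVP this step's barrier moves by -6.8 kcal/mol: from 25.8 kcal/mol to 19.0 kcal/mol. That move has a median of -6.8 kcal/mol in its class (50 steps computed alike) and runs from -8.9 kcal/mol to -5.6 kcal/mol in eight of ten: this step lies inside that span. What to allow for on a next step of this class computed alike: 2.1 kcal/mol around the barrier at B3LYP/def2-SVP with the class's median added, as in eight of ten or more of these steps. On this step itself 25.8 kcal/mol with the median added gives 19.0 kcal/mol, 0.0 kcal/mol from the 19.0 kcal/mol at B3LYP-D3(BJ)/def2-SVP: within that allowance; without the median added the miss is 6.8 kcal/mol; this step is itself among the 50 steps counted. On the same geometries the more reliable ωB97M-V/def2-TZVP gives this step a barrier of 30.7 kcal/mol.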